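`CC(=O)[C@@H:3]1[CH2:2][C:4](c2ccccc2)=[N:8]1>>CC(=O)/[CH:3]=[N:8]\[C:4](c1ccccc1)=[CH2:2]`

`Br[C@H:3]1[CH2:2][C:4](c2ccccc2)=[N:8]1>>Br/[CH:3]=[N:8]\[C:4](c1ccccc1)=[CH2:2]`

Each of the two reactions drawn here, read from left to right, is a four-electron ring opening of a 1-azetine.

Between the two structures a single group changes: the acetyl member carries an acetyl group on C3, and the bromo member carries a bromine atom there. Each reactant is a four-membered ring of one nitrogen and three carbons. Going round the ring, C3 is bonded to C2, C2 to C4, C4 to N8 by a double bond, and N8 back to C3. In both members C4 bears a phenyl group, C2 is a methylene, and C3 bears one hydrogen beside the varied group. The ring opens at C2-C3, which breaks, and no bond forms between atoms that were apart. C2-C4 rises to a double bond, N8-C3 rises to a double bond, and C4-N8 drops to a single bond. The varied group stands directly on C3, an atom of the breaking bond; in the acetyl member it is joined through its carbonyl carbon. Each product is an open chain in which the terminal methylene C2 is double-bonded to C4, C4 is singly bonded to N8, and N8 is double-bonded to C3, which keeps the acetyl group or the bromine atom.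

Either member's barrier starts from the reactant at its lowest located minimum; the numbers compared are electronic energies at B3LYP-D3(BJ)/def2-SVP; a gap is called only where it is larger than 1.0 kcal/mol; each structure is the one optimised in the gas phase, and the solvent model is laid on it by a single point.

In the gas phase the calculation gives 33.1 kcal/mol for the acetyl member and 41.3 kcal/mol for the bromo member: the two lie 8.2 kcal/mol apart, and the acetyl member has the lower barrier.

The barriers in a conductor-like polarizable continuum model of acetonitrile are 31.6 kcal/mol for the acetyl member and 42.5 kcal/mol for the bromo member; between the two lies a gap of 10.9 kcal/mol, the acetyl member being the lower.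

Going from the gas phase to the conductor-like model of acetonitrile, the barrier of the acetyl member moves by -1.5 kcal/mol, that of the bromo member by +1.2 kcal/mol; the gap between the two, counted as the bromo member's barrier less the acetyl member's, changes from +8.2 kcal/mol to +10.9 kcal/mol, by 2.7 kcal/mol.

Among 399 counted pairs that 336 reactions of the class form, a single barrier moves by a median of 0.4 kcal/mol, the gap of a pair by a median of 0.4 kcal/mol, signs left aside; eight of ten gaps keep within 0.9 kcal/mol; among the 266 pairs with a called gap in the gas phase the order is the same in the conductor-like model of acetonitrile for 248, the other way round for none and too close to call for 18; this pair is among those counted.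

For a further pair of this class, the gap in the gas phase stands for the gap in the conductor-like model of acetonitrile, give or take 0.9 kcal/mol in eight cases of ten; against a gap's 0.4 kcal/mol, a barrier's own median move is 0.4 kcal/mol: no more; what is counted is how the change of medium carries through a pair, not the error of the continuum model.

The gap of this pair moves by 2.7 kcal/mol, which lies beyond the 0.9 kcal/mol of eight in ten; and the order stands: the lower barrier is the acetyl member's in the gas phase and in the conductor-like model of acetonitrile.

How often such an estimate holds was counted on some computed cases of the class; for further cases it may hold less often.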